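`COC(=O)[N:5]=[N+:1]=[N-:2].CC(=O)[C:6](C)=[CH2:7]`

The azide carries a methoxycarbonyl group on N5, the central nitrogen N1 bears no group, and the far end, N2, bears no substituent either. In the alkene, C6 carries a methyl group and an acetyl group, and C7 is a bare methylene end. The reaction as drawn is `COC(=O)[N:5]=[N+:1]=[N-:2].CC(=O)[C:6](C)=[CH2:7]>>COC(=O)[N:5]1[N:1]=[N:2][CH2:7][C@@:6]1(C)C(C)=O`. As drawn, from left to right, this step is a 1,3-dipolar cycloaddition of an azide to an alkene. Partner A is `COC(=O)[N:5]=[N+:1]=[N-:2]`, which bears N1, N2 and N5, and partner B is `[CH2:7]=[C:6](C)C(C)=O`, which bears C6 and C7.

Two bonds form, N5-C6 and N2-C7. The drawn product is a ring of five atoms. C6-C7 and N5-N1 each drop to a single bond. The methoxycarbonyl group stays on N5, and C6 keeps its methyl and acetyl groups.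

The forecaster reasoned, mistakenly, that the methoxycarbonyl group would make N5 the poorer nucleophile and leave N2 the better one; the nucleophilic end of an azide is the substituted nitrogen, here N5. The forecaster expected N2-C7 to be the shorter and more developed bond at the transition state, and it expected N5-C6 to trail because of the groups on C6. The forecaster argued that the bending of the azide and the substitution at C6 should push the barrier up. It judged that good orbital matching should work against both, though it was probably mistaken to call the match good, as the two partners are both electron-poor.

How long are the two forming bonds at the transition state? The optimised structure has 2.23 Å for N5-C6 and 2.04 Å for N2-C7 at the transition state. For N5-C6, the forecast of 2.42 Å for N5-C6 is 0.19 Å longer than the calculated value. The forecast of 2.12 Å for N2-C7 is 0.08 Å longer than the calculated value and counts as a hit.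

How far has each bond come on the way to the product? As a measure, the charges are IAO charges and the bond orders are of Wiberg's kind, in the IAO basis, at B3LYP-D3(BJ)/def2-SVP. The forming bonds reach a bond order of 0.25 for N5-C6 at the transition state and a bond order of 0.42 for N2-C7. The bonds inside the two partners come to a bond order of 1.34 for N5-N1, a bond order of 2.12 for N1-N2 and a bond order of 1.47 for C6-C7. N5-C6 has made 27% of its change in bond order, and N2-C7 has made 42% of its change in bond order. On the relative progress of these two bonds, the blind forecast that N2-C7 would be further along than N5-C6 at the transition state has the numbers leaning in its favour: they put N2-C7 ahead, though not by enough on every measure for a firm call. The two forming bonds have made 35% of their change in bond order on average at the transition state. Where does that place the saddle point between the two ends? This is an early transition state. And the shape of the path? The path runs in one stage.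

Which partner gives electrons at this point? Partner B has given up 0.13 e of charge at the transition state.

How high is the barrier? For all that comes now, energies are given in electronic energy at ωB97X-D/def2-TZVP//B3LYP-D3(BJ)/def2-SVP in the gas phase and a barrier is counted from the complex of the two partners, unless something else is named. The calculation arrives at a barrier that comes to 24.6 kcal/mol in electronic energy above the complex of the two partners at ωB97X-D/def2-TZVP//B3LYP-D3(BJ)/def2-SVP in the gas phase. The blind forecast of 18.0 kcal/mol for the barrier in electronic energy above the complex of the two partners at ωB97X-D/def2-TZVP//B3LYP-D3(BJ)/def2-SVP in the gas phase lies 6.6 kcal/mol under the calculated value.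

What does it cost to bend each partner into its shape at the saddle point? The electronic distortion energy of partner B at B3LYP-D3(BJ)/def2-SVP in the gas phase, 8.5 kcal/mol, is smaller than that of partner A, 25.4 kcal/mol. Opposite this cost stands an electronic interaction energy of -22.6 kcal/mol between the two distorted partners at the transition state at B3LYP-D3(BJ)/def2-SVP in the gas phase.

What remains is where the step ends. The path closes at the ring with a -22.8 kcal/mol reaction energy in electronic energy between the minima at the two ends of the path at ωB97X-D/def2-TZVP//B3LYP-D3(BJ)/def2-SVP in the gas phase.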